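Four bonds are at stake in `O=[C:5]1[CH:1]=[C:6](Cl)[C@H:9]1Br>>O=[C:5]=[CH:1]/[C:6](Cl)=[CH:9]/Br`: C5-C9 has to break, and C5-C1, C6-C9 and C1-C6 change in order. The step drawn here, read from left to right, is an electrocyclic ring opening of a cyclobutenone to a vinylketene. The reactant is a four-membered ring made up of the carbons C5, C1, C6 and C9. C5 is the ring's carbonyl carbon: it carries the oxygen by a double bond and has C1 and C9 as its ring neighbours. C1 carries one hydrogen and is joined to C6 by the one carbon-carbon double bond of the ring. C6 carries the chlorine and no hydrogen. C9 carries the bromine and one hydrogen, is bonded to both C5 and C6, and is the one stereocentre of the drawn reactant. The two halogens therefore stand on neighbouring ring carbons, and the carbon with the bromine is also the neighbour of the carbonyl carbon. One bond breaks and none forms: C5-C9 breaks and the ring opens. C5-C1 rises to a double bond, C6-C9 rises to a double bond, and C1-C6 drops to a single bond. No chlorine, bromine or hydrogen leaves its carbon, and reactant and product are isomers. The product is an open chain of four carbons. C5 now bears the oxygen and C1 through two double bonds, which make up the ketene end. C9 is now the far end of the chain, with its bromine and hydrogen, and the stereocentre has given way to a double bond to C6, drawn with the bromine across it from C1. The geometries come from B3LYP-D3(BJ)/def2-SVP; the barriers, electronic energies in the gas phase, count from the reactant at its lowest located minimum. The barrier of this step: 24.4 kcal/mol at M06-2X/def2-TZVP; 25.1 kcal/mol at ωB97M-V/def2-TZVP; the move, +0.7 kcal/mol. Over 578 steps of the class, computed alike, that change has a median of +0.8 kcal/mol; its middle eight tenths run from +0.4 kcal/mol to +1.2 kcal/mol: this step lies inside that span. For a next step of this class computed alike: add the class's median to the barrier at M06-2X/def2-TZVP and allow for 0.4 kcal/mol: so near the sum came to the barrier at ωB97M-V/def2-TZVP in eight of ten or more of these steps. On this step itself 24.4 kcal/mol with the median added gives 25.2 kcal/mol, 0.1 kcal/mol from the 25.1 kcal/mol at ωB97M-V/def2-TZVP: within that allowance.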